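The question: for the step `N[CH2:5][CH2:3][OH:1].CC(C)(C)[C:4]#[N:8]>>[O:1]=[CH2:3].CC(C)(C)/[C:4](=[N:8]/[H])[CH2:5]N`, how high is the barrier at each of four levels of theory, and what reaction energy goes with it?

Two bonds form, C4-C5 and N8-H1, and two break, C3-C5 and O1-H1. C3-O1 rises to a double bond, and C4-N8 drops from the triple bond of the cyano group to a double bond. Read from the drawn structures, H1 leaves O1 of the alcohol group and ends on N8. C5, which carries the amino group, leaves C3 and ends on C4, the carbon that carries the tert-butyl group. C3 and O1 come away as formaldehyde; the other product is an imine with the former H1 on N8 and the aminomethyl group on C4.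

At the saddle point the reacting atoms O1, H1, N8, C4, C5 and C3 form a ring of six atoms. That saddle point and the minima on both sides were optimised at B3LYP-D3(BJ)/def2-SVP in the gas phase; every other level in this answer is a single point on those same geometries.

Three things are open. How high does the saddle point stand at the level of the geometry? What reaction energy belongs to that level? How far does each single-point level shift the barrier from that value?

For the answer, energies are given in electronic energy at B3LYP-D3(BJ)/def2-SVP in the gas phase, unless something else is named, and a barrier is counted from the separated molecules. The calculation gives a barrier of 67.3 kcal/mol in electronic energy above the separated molecules at B3LYP-D3(BJ)/def2-SVP in the gas phase. Beside it stands a reaction energy in electronic energy between the separate, relaxed molecules of the two sides at B3LYP-D3(BJ)/def2-SVP in the gas phase that comes to 10.3 kcal/mol.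

The next level keeps the same basis set. On those geometries it yields a barrier of 76.4 kcal/mol in electronic energy above the separated molecules at B3LYP/def2-SVP//B3LYP-D3(BJ)/def2-SVP in the gas phase. For the step as a whole there is a reaction energy in electronic energy between the separate, relaxed molecules of the two sides at B3LYP/def2-SVP//B3LYP-D3(BJ)/def2-SVP in the gas phase that comes to 13.2 kcal/mol. Going from B3LYP-D3(BJ)/def2-SVP to B3LYP/def2-SVP//B3LYP-D3(BJ)/def2-SVP, in electronic energy in the gas phase, raises the barrier, counted from the separated molecules, by 9.2 kcal/mol.

The two remaining levels share one basis set, another one than the geometry's level has, and each brings its own functional. On the same geometries, the next calculation yields a barrier of 80.2 kcal/mol in electronic energy above the separated molecules at M06-2X/def2-TZVP//B3LYP-D3(BJ)/def2-SVP in the gas phase. With it comes a reaction energy in electronic energy between the separate, relaxed molecules of the two sides at M06-2X/def2-TZVP//B3LYP-D3(BJ)/def2-SVP in the gas phase that comes to 16.5 kcal/mol. Going from B3LYP-D3(BJ)/def2-SVP to M06-2X/def2-TZVP//B3LYP-D3(BJ)/def2-SVP, in electronic energy in the gas phase, raises the barrier, counted from the separated molecules, by 13.0 kcal/mol.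

The remaining calculation on those geometries yields a barrier of 81.0 kcal/mol in electronic energy above the separated molecules at ωB97M-V/def2-TZVP//B3LYP-D3(BJ)/def2-SVP in the gas phase. The two sides of the step are separated by a reaction energy in electronic energy between the separate, relaxed molecules of the two sides at ωB97M-V/def2-TZVP//B3LYP-D3(BJ)/def2-SVP in the gas phase that comes to 14.1 kcal/mol. Going from B3LYP-D3(BJ)/def2-SVP to ωB97M-V/def2-TZVP//B3LYP-D3(BJ)/def2-SVP, in electronic energy in the gas phase, raises the barrier, counted from the separated molecules, by 13.7 kcal/mol.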